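The groups other than hydrogen on the reacting atoms of `CO[C:6]1=[CH:8][CH2:2][O:4][C:7](=O)[CH2:3]1>>CO[C:6]([CH:8]=[CH2:2])=[CH2:3].O=[C:7]=[O:4]` are a methoxy group on C6 and a carbonyl oxygen on C7. Among the other reacting carbons, C2 and C3 are methylene carbons and C8 carries one hydrogen. The reactant `CO[C:6]1=[CH:8][CH2:2][O:4][C:7](=O)[CH2:3]1` is a ring of six atoms, running from C6 through C8, C2, O4, C7 and C3 back to C6. The bond C6-C8 is the one carbon-carbon double bond of this ring. C7, O4 and the carbonyl oxygen make up an ester group inside the ring. C3 stands between the methoxy-bearing carbon C6 and the ester carbon C7, bonded to each of them. C2 stands between C8 and the ester oxygen O4, so the methylene carbon C2 sits next to the alkene on one side and next to the ester oxygen on the other.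

The step drawn here, read from left to right, is a retro-hetero-Diels-Alder loss of carbon dioxide from a 3,6-dihydro-2-pyranone to a diene.

Two bonds break, C3-C7 and C2-O4, and each is a single bond of the ring. The ring is cut at two places, and the piece made of C7, O4 and the carbonyl oxygen leaves as `O=[C:7]=[O:4]`. In that molecule O4-C7 rises to a double bond, and C7 keeps its carbonyl oxygen. The four carbons left behind stay joined as a chain that runs C3, C6, C8, C2. Along this chain C3-C6 rises to a double bond, C6-C8 drops to a single bond, and C8-C2 rises to a double bond. No bond forms between atoms that were apart in the reactant, and every hydrogen stays on its carbon. The product is the diene `[CH2:2]=[CH:8][C:6](=[CH2:3])OC`. In the diene, C3 and C2 are the two methylene ends, while C6 and C8 are the inner carbons. The methoxy group stays on C6, directly beside the end carbon C3, and C8 carries its one hydrogen. One molecule thus gives two.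

Counted from the minimum at the reactant end of the path, the energies are electronic, at B3LYP-D3(BJ)/def2-SVP in the gas phase; how far a bond has come is measured by the share made of its change in Wiberg bond order from end to end of the path. This step's barrier is 28.8 kcal/mol and its reaction energy -4.5 kcal/mol. At the saddle point C3-C7 measures 1.68 Å (bond order 0.73) and C2-O4 measures 2.19 Å (bond order 0.28). The 409 steps of its class, computed alike, have a median of 53% for how far the two breaking bonds have come at the saddle point, and eight of ten lie between 50% and 56%; here it is 47% on the mean: this step lies under the lower end of that span. Halved at the median of their reaction energies, -0.4 kcal/mol, these steps show a median of 53% at the saddle points of the half with the lower reaction energies and of 54% in the other half: in this class the two halves do not part clearly; this step is of the half with the lower reaction energies. Three classes, computed alike and ordered by their median reaction energies, each with that median and, behind it, the median of how far the bonds have come at its saddle points: 57 steps of the kind a 1,3-dipolar cycloaddition of an azomethine imine to an alkyne: -58.7 kcal/mol, 24%; 165 steps of the kind a hetero-Diels-Alder reaction of a heterodiene with an alkene: -29.0 kcal/mol, 35%; this step's own class, 409 steps: -0.4 kcal/mol, 53%. Over the steps of this step's class the bond in C3-C7's place is the further along at the saddle point in 0 of every 100, the one in C2-O4's place in 100; in 0 the two are level or no call can be made; in this step C2-O4 is the further along.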